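The bonds to be made and broken here go by the atom labels of this reaction: `O=C(C(F)(F)F)[C:5](/[CH:3]=[CH:9]\[CH:6]=[CH2:10])=[C:8]=[O:2]>>O=C(C(F)(F)F)[C:5]1=[CH:3][CH:9]=[CH:6][CH2:10][C:8]1=[O:2]`. The step drawn here, read from left to right, is a six-electron ring closure of a dienylketene to a cyclohexa-2,4-dienone.

One new bond has to be made, C8-C10, and no bond breaks outright; every other change is a change of bond order along the chain. The reactant is an open chain. Its ketene unit runs O2, C8, C5, with C8 double-bonded to both neighbours, and C8 carries neither hydrogen nor any other group. C5 bears a trifluoroacetyl group, a ketone carbonyl with a trifluoromethyl group on it, and it also bears the diene chain through C3. That chain runs C3, C9, C6, C10, with double bonds at C3-C9 and C6-C10. C3, C9 and C6 each carry one hydrogen, and C10 is a methylene end with two hydrogens. As drawn, C5 and C6 lie cis across the C3-C9 double bond.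

The new bond joins the ketene carbon C8 to the methylene end C10. C8-C10 closes a six-membered ring of C5, C3, C9, C6, C10 and C8. C8-C5 drops to a single bond, C3-C9 drops to a single bond and C6-C10 drops to a single bond, while C5-C3 rises to a double bond and C9-C6 rises to a double bond. C8-O2 is drawn as a double bond on both sides. In the product, C8 is a ring ketone carbon bonded to O2, C5 and C10, C10 is a ring methylene, and C5 bears the trifluoroacetyl group on a ring double bond. No hydrogen changes place.

Gas phase, electronic energies, barriers from the reactant at its lowest located minimum; the geometries come from B3LYP-D3(BJ)/def2-SVP. +1.6 kcal/mol: by so much this step's barrier moves from B3LYP-D3(BJ)/def2-SVP, 10.3 kcal/mol, to B3LYP-D3(BJ)/def2-TZVP, 11.9 kcal/mol. That move has a median of +1.3 kcal/mol in its class (63 steps computed alike) and runs from +0.9 kcal/mol to +1.7 kcal/mol in eight of ten: this step lies inside that span. What to allow for on a next step of this class computed alike: 0.4 kcal/mol around the barrier at B3LYP-D3(BJ)/def2-SVP with the class's median added, as in eight of ten or more of these steps. On this step itself 10.3 kcal/mol with the median added gives 11.6 kcal/mol, 0.3 kcal/mol from the 11.9 kcal/mol at B3LYP-D3(BJ)/def2-TZVP: within that allowance.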